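`CS(=O)(=O)[C:1]([CH:2]=[CH2:6])=[CH2:3].FC(F)[CH:8]=[O:9]`

The methylsulfonyl group sits on C1 and the difluoromethyl group sits on C8 in `CS(=O)(=O)[C:1]([CH:2]=[CH2:6])=[CH2:3].FC(F)[CH:8]=[O:9]>>CS(=O)(=O)[C:1]1=[CH:2][CH2:6][C@H:8](C(F)F)[O:9][CH2:3]1`. C1 is bonded to C3 and to C2, and C2 is bonded to C6, so the sulfonyl-bearing carbon lies between the two methylene ends C3 and C6. C8 is the aldehyde carbon and O9 is its oxygen. The carbon end goes to C6 and the oxygen end goes to C3: C6-C8 forms and C3-O9 forms. Reading the drawn product, C2-C1 rises to a double bond. C1-C3 drops to a single bond, C6-C2 drops to a single bond and C8-O9 drops to a single bond. The ring of the product counts six atoms: C1, C2, C6, C8, O9 and C3. The sulfonyl group stays on C1, and the difluoromethyl group stays on C8, which is a stereocentre in the drawn product.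

As drawn, from left to right, this step is a hetero-Diels-Alder reaction of a diene with a heterodienophile.

The geometry work was done at B3LYP-D3(BJ)/def2-SVP: the saddle point and the minima on both sides were optimised there, and every other level in these notes is a single point on those geometries. At the saddle point the reacting atoms form a ring of six atoms, and the calculation has it exo, with difluoromethyl as the reference group.

Open questions for this one saddle point. How high is the barrier at the geometry's own level? What does going to B3LYP-D3(BJ)/def2-TZVP do to that number, and what does going to PBE0-D3(BJ)/def2-TZVP do? And what happens to the reaction energy at each of them?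

The setting, unless another is named: electronic energy, B3LYP-D3(BJ)/def2-SVP, the gas phase, with a barrier measured from the separated molecules. Start with the change of basis set: with B3LYP-D3(BJ)/def2-SVP as the reference, B3LYP-D3(BJ)/def2-TZVP//B3LYP-D3(BJ)/def2-SVP gives a barrier, counted from the separated molecules, that is 4.8 kcal/mol higher, in electronic energy in the gas phase. Then the other single-point level: with B3LYP-D3(BJ)/def2-SVP as the reference, PBE0-D3(BJ)/def2-TZVP//B3LYP-D3(BJ)/def2-SVP gives a barrier, counted from the separated molecules, that is 1.9 kcal/mol higher, in electronic energy in the gas phase.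

Now the barriers themselves, with the geometry's own level at the head. With the saddle point and the minima on both sides kept as optimised at B3LYP-D3(BJ)/def2-SVP, the barrier in electronic energy above the separated molecules in the gas phase comes to 10.4 kcal/mol at B3LYP-D3(BJ)/def2-SVP, 15.2 kcal/mol at B3LYP-D3(BJ)/def2-TZVP and 12.3 kcal/mol at PBE0-D3(BJ)/def2-TZVP.

Now the reaction energies, for the full step from the two reactants to `CS(=O)(=O)C1=CC[C@H](C(F)F)OC1`. The calculation starts with a reaction energy of -35.8 kcal/mol at B3LYP-D3(BJ)/def2-SVP in the gas phase, in electronic energy, between the separate, relaxed molecules of the two sides. Next comes a reaction energy of -28.0 kcal/mol at B3LYP-D3(BJ)/def2-TZVP//B3LYP-D3(BJ)/def2-SVP in the gas phase, in electronic energy, between the separate, relaxed molecules of the two sides. The third entry for my notes is a reaction energy of -38.4 kcal/mol at PBE0-D3(BJ)/def2-TZVP//B3LYP-D3(BJ)/def2-SVP in the gas phase, in electronic energy, between the separate, relaxed molecules of the two sides.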